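Notes to self on a double hydrogen transfer. What the forecaster could see: the structures, the bonds that change, the level and the medium. What it could not see: any number from the calculation.

The step as drawn is `[CH2:7]=[CH2:3].C[CH:9](O)[CH:6](N)O>>[CH3:7][CH3:3].C/[C:9](O)=[C:6](\N)O`. Partner A is `C[CH:9](O)[CH:6](N)O`, which bears H6, C6, H9 and C9, and partner B is `[CH2:7]=[CH2:3]`, which bears C3 and C7.

Reading the structures: C9 carries a hydroxyl group and a methyl group, and C6 carries a hydroxyl group and an amino group. H9 leaves C9 for C3, and H6 leaves C6 for C7. So C3-H9 and C7-H6 form, while C9-H9 and C6-H6 break. C6-C9 rises to a double bond and C3-C7 drops to a single bond. Walking round the ring of six atoms at the transition state: C3, H9, C9, C6, H6, C7, and back to C3.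

The forecaster pictured a six-center transfer of both hydrogens in one move. It reasoned that two carbon-hydrogen bonds must break at once with no heteroatom carrying the hydrogens. It thought this would be the main burden of the step. The forecaster argued that the hydroxyl and amino groups would weaken the bonds being broken. It thought they would also stabilize the new double bond. The barrier should therefore sit below that of the unsubstituted case.

The forecaster reasoned that the amino group on C6 would make H6 hydridic. It expected the transfer of H6 to C7 to run ahead of the transfer of H9 to C3. C7-H6 should be the shorter bond at the transition state, and C3-H9 should be the longer one.

The forecaster expected the new carbon-hydrogen bonds to outweigh the weakened bonds being broken. That should make the reaction exothermic and pull the transition state toward the reactant side. The forecaster concluded that the transition state would still be central.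

Now the calculation. The path has a single stage, and the saddle point has a single imaginary frequency of 1194i cm-1.

The product end gives the scale for the two new bonds, with C3-H9 at 1.10 Å at the product end of the path and C7-H6 at 1.10 Å. On the bond from H9 to C3, the optimised structure has C3-H9 at 1.28 Å at the transition state. The forecast of 1.55 Å for C3-H9 is 0.27 Å longer than the calculated value. Over on C7, the saddle point has C7-H6 at 1.54 Å. The forecast of 1.35 Å for C7-H6 is 0.19 Å shorter than the calculated value.

The two breaking bonds start from C9-H9 at 1.10 Å at the reactant end of the path and C6-H6 at 1.10 Å. In the optimised saddle point, C9-H9 at the transition state, 1.47 Å, is longer than C6-H6, 1.25 Å.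

On terms: by bond order is meant the Wiberg bond order in the IAO basis, by charge the IAO charge, at B3LYP-D3(BJ)/def2-SVP.

For the two new bonds, the bond order of C3-H9 at the transition state, 0.57, is larger than that of C7-H6, 0.34. For the two old ones, the bond order of C6-H6 at the transition state, 0.60, is larger than that of C9-H9, 0.36. How far have the hydrogens travelled? C3-H9 has made 59% of its change in bond order at the transition state, and C7-H6 has made 35% of its change in bond order. On the breaking side, C9-H9 has made 61% of its change in bond order, and C6-H6 has made 35% of its change in bond order. The carbon framework has a C6-C9 bond order of 1.15 and a C3-C7 bond order of 1.34. Which motions carry the imaginary mode? Of the stretching of the four forming and breaking bonds in the imaginary mode, C9-H9 makes up 32%, and of the stretching of the four forming and breaking bonds in the imaginary mode, C3-H9 makes up 25%. For the whole set of moving hydrogens, on average the four forming and breaking bonds stand at 48% of their change in bond order at the transition state.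

That brings up the look of the saddle point. The blind forecast that the transition state would be central holds: this is a central transition state.

Energies now, and first the convention: unless something else is named, an energy here is an electronic energy at ωB97M-V/def2-TZVP on geometries from B3LYP-D3(BJ)/def2-SVP in the gas phase, and a barrier is counted from the separated molecules.

How do the frontier orbitals of the partners line up? Partner A has the HOMO of partner A at -6.8 eV at B3LYP-D3(BJ)/def2-SVP and the LUMO of partner A at 0.8 eV at B3LYP-D3(BJ)/def2-SVP. Partner B has the HOMO of partner B at -7.5 eV at B3LYP-D3(BJ)/def2-SVP and the LUMO of partner B at 0.1 eV at B3LYP-D3(BJ)/def2-SVP. The gap from the HOMO of partner B to the LUMO of partner A at B3LYP-D3(BJ)/def2-SVP, 8.4 eV, is larger than the gap from the HOMO of partner A to the LUMO of partner B at B3LYP-D3(BJ)/def2-SVP, 6.9 eV. Charge crosses between them: partner A has given up 0.17 e of charge at the transition state, and partner B has taken up 0.17 e of charge at the transition state. On partner B, the calculation has C7 with a charge of -0.29 e at the reactant end of the path and C7 with a charge of -0.37 e at the transition state. Its other carbon has C3 with a charge of -0.27 e at the reactant end of the path and C3 with a charge of -0.33 e at the transition state.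

What does it cost to bring the partners into the shape of the saddle point? The 51.5 kcal/mol of electronic energy to distort partner A, the 15.2 kcal/mol of electronic energy to distort partner B and the electronic interaction energy of -26.1 kcal/mol between them add up to the barrier of 40.6 kcal/mol in electronic energy above the separated molecules at B3LYP-D3(BJ)/def2-SVP in the gas phase.

The barrier of the step comes out as a 52.9 kcal/mol barrier in electronic energy above the separated molecules at ωB97M-V/def2-TZVP//B3LYP-D3(BJ)/def2-SVP in the gas phase. The blind forecast of 38.0 kcal/mol for the barrier in electronic energy above the separated molecules at ωB97M-V/def2-TZVP//B3LYP-D3(BJ)/def2-SVP in the gas phase lies 14.9 kcal/mol under the calculated value.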